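The question: for the step `CO[c:9]1o[cH:6][cH:5][cH:3]1.COC(=O)OC[CH:2]=[O:7]>>COC(=O)OC[C@H:2]1[C@@:9]2(OC)O[C@H:6]([CH:5]=[CH:3]2)[O:7]1`, how high is the barrier, and what is the reaction energy, at each of the four levels used for it?

Two bonds have to be made, C9-C2 and C6-O7. C9 is the ring carbon of `CO[c:9]1[cH:3][cH:5][cH:6]o1` that carries the methoxy group, and C2 is the aldehyde carbon of `COC(=O)OC[CH:2]=[O:7]`, so C9-C2 joins carbon to carbon. C6 is the other ring carbon next to the ring oxygen and O7 is the aldehyde oxygen, so C6-O7 closes the other link between the two molecules. In the drawn structures, C2-O7 drops to a single bond, C9-C3 drops to a single bond, C5-C6 drops to a single bond, and C3-C5 rises to a double bond. The step drawn here, read from left to right, is a hetero-Diels-Alder reaction of a diene with a heterodienophile.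

The saddle point of this step is exo, and at it the reacting atoms form a ring of six atoms. That saddle point and the minima on both sides were optimised at B3LYP-D3(BJ)/def2-SVP, and every other level is a single point on those structures. How high is the barrier at the level of the geometry? Does the step release energy or cost energy? What do the other levels give for both quantities?

Here the level is B3LYP-D3(BJ)/def2-SVP in the gas phase, energies are told in electronic energy and a barrier is measured from the separated molecules, save where something else is named. For the barrier, the calculation finds a 21.7 kcal/mol barrier in electronic energy above the separated molecules at B3LYP-D3(BJ)/def2-SVP in the gas phase. Beside it stands a reaction energy that comes to 0.2 kcal/mol in electronic energy between the separate, relaxed molecules of the two sides at B3LYP-D3(BJ)/def2-SVP in the gas phase.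

PBE0-D3(BJ)/def2-SVP keeps the basis set of the geometry's level and brings a different functional. This single point yields an 18.6 kcal/mol barrier in electronic energy above the separated molecules at PBE0-D3(BJ)/def2-SVP//B3LYP-D3(BJ)/def2-SVP in the gas phase. The same structures also yield a reaction energy that comes to -6.9 kcal/mol in electronic energy between the separate, relaxed molecules of the two sides at PBE0-D3(BJ)/def2-SVP//B3LYP-D3(BJ)/def2-SVP in the gas phase. Going from B3LYP-D3(BJ)/def2-SVP to PBE0-D3(BJ)/def2-SVP//B3LYP-D3(BJ)/def2-SVP, in electronic energy in the gas phase, lowers the barrier, counted from the separated molecules, by 3.1 kcal/mol.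

M06-2X/6-31G(d) brings a different functional and a different basis set. What do these structures give there? The answer for the barrier is a 21.0 kcal/mol barrier in electronic energy above the separated molecules at M06-2X/6-31G(d)//B3LYP-D3(BJ)/def2-SVP in the gas phase. Next to it comes a reaction energy that comes to -6.9 kcal/mol in electronic energy between the separate, relaxed molecules of the two sides at M06-2X/6-31G(d)//B3LYP-D3(BJ)/def2-SVP in the gas phase. Going from B3LYP-D3(BJ)/def2-SVP to M06-2X/6-31G(d)//B3LYP-D3(BJ)/def2-SVP, in electronic energy in the gas phase, moves the barrier, counted from the separated molecules, by 0.7 kcal/mol: the two values count as about the same.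

The remaining single point returns a 24.2 kcal/mol barrier in electronic energy above the separated molecules at ωB97M-V/def2-TZVP//B3LYP-D3(BJ)/def2-SVP in the gas phase. With that barrier goes a reaction energy that comes to -3.2 kcal/mol in electronic energy between the separate, relaxed molecules of the two sides at ωB97M-V/def2-TZVP//B3LYP-D3(BJ)/def2-SVP in the gas phase. Going from B3LYP-D3(BJ)/def2-SVP to ωB97M-V/def2-TZVP//B3LYP-D3(BJ)/def2-SVP, in electronic energy in the gas phase, raises the barrier, counted from the separated molecules, by 2.5 kcal/mol.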